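Student: Both hydrogens leave the same carbon in `CC1C[O:5][CH2:1]1>>C[C@H]1C[O+:5]=[C-:1]1.[H][H]`; how does that run, and how high is the climb?

Start with what the drawing shows. The reactant `CC1C[O:5][CH2:1]1` is a four-membered ring with one oxygen in it. C1 is a ring carbon bonded directly to the ring oxygen O5, and it carries two hydrogens, H1a and H1b. The methyl group sits on the ring carbon on the other side of C1, the one opposite the oxygen, and takes no part in the bond changes. Two bonds break, C1-H1b and C1-H1a. One bond forms, H1b-H1a, and the hydrogen molecule `[H][H]` departs. What stays is `C[C@@H]1[C-:1]=[O+:5]C1`, drawn with a negative formal charge on C1, a positive one on O5, and the O5-C1 bond risen to a double bond. Of the four named atoms, C1, H1a and H1b make a three-membered ring at the transition state, while O5 stands outside it.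

What would one expect with only these structures in hand? The forecaster reasoned that two carbon-hydrogen bonds would be traded for a single bond between the hydrogens and a divalent carbon, so the step should cost a great deal. It thought that the lone pair of the neighbouring oxygen would feed the emptied carbon and should bring that cost down from what a plain alkane would demand. The forecaster argued that a step costing so much should have a late transition state, close to the product side. The forecaster pictured the two hydrogens as unequal in the transition region, so that C1-H1b would stretch while H1a stayed bound. It expected H1b then to swing toward H1a, with H1b-H1a forming only after C1-H1b was largely gone and C1-H1a releasing at the end. To the forecaster, this would give the path two stages over a single transition state.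

Now follow the path itself. Two conventions come before any number: barriers are counted from the minimum at the reactant end of the path; unless something else is named they are given in electronic energy, in the gas phase, at B3LYP-D3(BJ)/def2-SVP, and the bond orders are of Wiberg's kind, in the IAO basis.

Look at the triangle of C1, H1a and H1b at the top of the climb, and compare the two carbon-hydrogen distances there: at 38% of the stretch of the path in which the bonds change the electronic energy at B3LYP-D3(BJ)/def2-SVP in the gas phase is 87.2 kcal/mol above the minimum at the reactant end of the path, with H1b-H1a at 0.99 Å (bond order 0.35), C1-H1b at 1.85 Å (0.51), C1-H1a at 1.25 Å (0.60). That point is the saddle point, and the optimised path has a barrier in electronic energy above the minimum at the reactant end of the path at B3LYP-D3(BJ)/def2-SVP in the gas phase that comes to 87.2 kcal/mol. A single-point energy on the same geometries yields a barrier in electronic energy above the minimum at the reactant end of the path at ωB97M-V/def2-TZVP//B3LYP-D3(BJ)/def2-SVP in the gas phase that comes to 90.8 kcal/mol. On the height, the blind forecast of 88.0 kcal/mol for the barrier in electronic energy above the minimum at the reactant end of the path at B3LYP-D3(BJ)/def2-SVP in the gas phase lies 0.8 kcal/mol over the calculated value and counts as a hit.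

Where does this summit stand among the bond changes? The blind forecast that the transition state would be late does not hold: judged by how far the bond changes have come, the transition state is central.

Next, move on toward the product end and watch how the pair of hydrogens stands relative to C1. In the calculation, at 74% of the stretch of the path in which the bonds change the electronic energy at B3LYP-D3(BJ)/def2-SVP in the gas phase is 80.1 kcal/mol above the minimum at the reactant end of the path, with H1b-H1a at 0.81 Å (bond order 0.81), C1-H1b at 2.33 Å (0.15), C1-H1a at 1.69 Å (0.18).

And the sequence of the bonds? C1-H1b is half changed at 40% of the stretch of the path in which the bonds change, and H1b-H1a is half changed at 46% of that stretch. The blind forecast that C1-H1b would change before H1b-H1a along the path has the numbers leaning in its favour: they put C1-H1b ahead, though not by enough on every measure for a firm call.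

What remains is the form of the path as a whole: the forecast that the path would run in two stages does not hold: the path runs in one stage.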